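Which bonds must be made and which broken in the step `C/[N+:8]([O-:9])=[CH:7]/C1CC1.N#CC[C:6]#[CH:1]>>C[N:8]1[O:9][C:6](CC#N)=[CH:1][C@@H:7]1C1CC1`, and what stands at the reacting atoms? As drawn, from left to right, this step is a 1,3-dipolar cycloaddition of a nitrone to an alkyne. Two bonds form, C7-C1 and O9-C6, and no bond breaks outright. C7-N8 drops to a single bond, and C1-C6, the triple bond of the alkyne, is a double bond on the product side. On the left, the nitrone carries a methyl group on N8, which bears the formal positive charge, while O9 bears the formal negative charge. C7, doubly bonded to N8, carries one hydrogen and a cyclopropyl group. The second molecule is a terminal alkyne: C1 carries one hydrogen, and C6 carries a methylene group that bears the cyano group. On the right stands one molecule with a five-membered ring made up of N8, O9, C6, C1 and C7, and it has no formal charges. C7 is a stereocentre there, bonded to four different partners: N8, C1, a hydrogen and the cyclopropyl group. O9 is bonded to both N8 and C6, and C6 is the ring carbon that bears the methylene group. All energies are electronic energies in the gas phase; by reaction energy is meant the difference between the separate, relaxed molecules of the two sides; one set of geometries, optimised at B3LYP-D3(BJ)/def2-SVP, serves both levels. This step's reaction energy is -53.2 kcal/mol at B3LYP-D3(BJ)/def2-SVP and -45.0 kcal/mol at B3LYP-D3(BJ)/def2-TZVP, a shift of +8.2 kcal/mol. For this class (416 counted steps), the median shift is +7.6 kcal/mol and eight of ten fall between +6.4 kcal/mol and +8.9 kcal/mol; among those counted, this step lies inside that span. For a further step of this class, add 7.6 kcal/mol to the value at B3LYP-D3(BJ)/def2-SVP, and the result estimates that step's reaction energy at B3LYP-D3(BJ)/def2-TZVP; 1.3 kcal/mol is the margin, that span's farthest reach from its median; what the margin covers is the shift's spread among the counted steps, not the error of either level. Applied to this step, the rule turns -53.2 kcal/mol into -45.6 kcal/mol (plus 7.6 kcal/mol), where B3LYP-D3(BJ)/def2-TZVP gives -45.0 kcal/mol, a gap of 0.6 kcal/mol, inside the margin.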